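Which bonds have to be made and broken, named by atom label, in `C[c:10]1[n:2][cH:4][cH:8][n:6][n:3]1.CC[C:9](C(=O)OC)=[CH2:7]>>CC[C@:9]1(C(=O)OC)[C@:10]2(C)[N:2]=[CH:4][C@@H:8]([N:6]=[N:3]2)[CH2:7]1`?

As drawn, from left to right, this step is a Diels-Alder reaction of an azine with an alkene.

Which bonds are new on the product side? C10-C9 forms and C8-C7 forms, and each of the two joins a ring atom to an alkene carbon.

Which bonds are gone? Every pair of atoms bonded on the left stays bonded on the right, and what is lost is multiple-bond character. C9-C7 drops to a single bond. In the ring, C10-N2, C10-N3, C4-C8 and N6-C8 each drop to a single bond, while N3-N6 rises to a double bond and N2-C4 rises to a double bond.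

What are the two molecules on the left? One is a flat-drawn six-membered ring of three nitrogens and three carbons, with a methyl group as its only substituent apart from hydrogens. The other is an alkene with one carbon bearing two groups and the other bearing two hydrogens.

What sits at the four atoms that gain a bond? C10 carries the methyl group and stands between N2 and N3. C8 carries a hydrogen and stands between C4 and N6. C9 carries an ethyl group and a methyl ester group. C7 is the methylene end.

What stands on the right? A single bicyclic molecule, with C10 and C8 as bridgeheads joined by three bridges of two atoms each: N2 and C4, N3 and N6, C9 and C7.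

Each reaction energy is taken between the separate, relaxed molecules of the two sides; both levels are run on one set of geometries, from B3LYP-D3(BJ)/def2-SVP; the energies are electronic, in the gas phase.

The reaction energy of this step is -9.9 kcal/mol at B3LYP-D3(BJ)/def2-SVP, -3.1 kcal/mol at B3LYP-D3(BJ)/def2-TZVP; that is a shift of +6.8 kcal/mol.

For this class (586 counted steps), the median shift is +6.0 kcal/mol, with eight of ten between +5.1 kcal/mol and +7.5 kcal/mol; among those counted, this step lies inside that span.

With a further step of this class in hand, add 6.0 kcal/mol to the value at B3LYP-D3(BJ)/def2-SVP, and the result estimates that step's reaction energy at B3LYP-D3(BJ)/def2-TZVP, give or take 1.5 kcal/mol (how far that span reaches from its median); the margin tells how well the one level can stand in for the other in this class, not how accurate either is.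

For this step the rule yields -9.9 kcal/mol plus 6.0 kcal/mol, that is -3.9 kcal/mol, where B3LYP-D3(BJ)/def2-TZVP gives -3.1 kcal/mol; the difference, 0.8 kcal/mol, is inside the margin. For steps of this kind the more reliable ωB97M-V/def2-TZVP puts the reaction energy about 10 kcal/mol lower than B3LYP-D3(BJ)/def2-TZVP does, which would make it about -13 kcal/mol for this step.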